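`[CH:6]#[N+:1][NH-:8].COC(=O)c1ccc([C:9]#[CH:2])cc1>>COC(=O)c1ccc(-[c:9]2[cH:6][n:1][nH:8][cH:2]2)cc1`

`[CH:6]#[N+:1][NH-:8].Fc1c(F)c(F)c([C:9]#[CH:2])c(F)c1F>>Fc1c(F)c(F)c(-[c:9]2[cH:6][n:1][nH:8][cH:2]2)c(F)c1F`

Read from left to right, both reactions drawn here are of one class: each is a 1,3-dipolar cycloaddition of a nitrile imine to an alkyne.

Same in both the 4-(methoxycarbonyl)phenyl member and the pentafluorophenyl member: the nitrile imine is the parent one, a three-atom chain of C6, N1 and N8. C6 carries a hydrogen and is triply bonded to N1, which has the formal plus charge; N8 carries a hydrogen and the formal minus charge. The other partner is a terminal alkyne in each case, with a hydrogen on C2, an aryl group on C9 and a triple bond between those two carbons. Two new bonds form in each member, C6-C9 and N8-C2, and no bond breaks in the drawing. C6-N1 is triple in the nitrile imine and double in the product; C9-C2 is triple in the alkyne and double in the product.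

The one thing changed is the aryl group on C9, and C9 is itself an atom taking a new bond. In the 4-(methoxycarbonyl)phenyl member, that group is a benzene ring with a methyl ester on the ring carbon opposite the one bonded to C9. In the pentafluorophenyl member, the ring carries fluorine on all five carbons that are not bonded to C9. Each product is a pyrazole, with a five-membered ring. In that ring, C9 is bonded to C6 and C2, and N1 to C6 and N8; the hydrogen remains on N8 and the aryl group on C9.

Each structure is the one optimised in the gas phase, with the solvent model added by a single-point calculation; no lower barrier is named where the two lie within 1.0 kcal/mol; all barriers here are electronic energies from one level, B3LYP-D3(BJ)/def2-SVP; either member's barrier starts from the separated molecules.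

In the gas phase, the 4-(methoxycarbonyl)phenyl member has a barrier of 6.7 kcal/mol and the pentafluorophenyl member one of 5.2 kcal/mol: the two lie 1.5 kcal/mol apart, and the pentafluorophenyl member has the lower barrier.

The 4-(methoxycarbonyl)phenyl member comes to a barrier of 7.9 kcal/mol in a conductor-like polarizable continuum model of toluene, the pentafluorophenyl member to one of 6.4 kcal/mol, a gap of 1.5 kcal/mol with the pentafluorophenyl member as the lower.

Set against the gas phase, the conductor-like model of toluene moves the 4-(methoxycarbonyl)phenyl member's barrier by +1.2 kcal/mol and the pentafluorophenyl member's by +1.2 kcal/mol; the gap, the pentafluorophenyl member's barrier less the 4-(methoxycarbonyl)phenyl member's, stays at -1.5 kcal/mol: unchanged to the tenth.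

Across 107 counted pairs of 111 reactions in this class, the same change of medium moves a barrier by 1.2 kcal/mol in the median and a pair's gap by 0.2 kcal/mol, sizes without sign; eight of ten gaps move by 0.4 kcal/mol or less; the order that is called in the gas phase, in 50 pairs, stands in the conductor-like model of toluene in 47, is turned round in none and is too close to call in 3; this pair is among those counted.

When a further pair of the class is taken up, take the gap in the gas phase as the estimate of the gap in the conductor-like model of toluene, usually to within 0.4 kcal/mol; the barriers themselves move at least twice as far: 1.2 kcal/mol in the median against 0.2 kcal/mol; the 0.4 kcal/mol comes from the spread of the gaps' moves and says nothing of the error of the continuum model.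

This pair's own move of the gap, 0.0 kcal/mol, lies within the 0.4 kcal/mol that covers eight cases of ten; and the order stands: the lower barrier is the pentafluorophenyl member's in the gas phase and in the conductor-like model of toluene.

How often such an estimate holds was counted on some computed cases of the class; for further cases it may hold less often.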